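Which bonds have to be made and which change in `C/[N:7]=[N+:3](\C)[N-:2]C(=O)C(F)(F)F.CC(=O)O[CH:4]=[CH2:9]>>CC(=O)O[C@@H:4]1[N:7](C)[N:3](C)[N:2](C(=O)C(F)(F)F)[CH2:9]1`, and how high is the barrier of this step? The step drawn here, read from left to right, is a 1,3-dipolar cycloaddition of an azimine to an alkene. Two bonds have to be made, N7-C4 and N2-C9, while N7-N3 drops to a single bond and C4-C9 drops to a single bond. The azimine `C/[N:7]=[N+:3](\C)[N-:2]C(=O)C(F)(F)F` is an open chain of three nitrogens, N7, N3 and N2. N7 is the doubly bonded end and carries a methyl group. N3 stands in the middle and carries the second methyl group and the formal positive charge. N2 is the other end; it carries the formal negative charge and a trifluoroacetyl group, whose carbonyl carbon is joined to a trifluoromethyl group. The alkene `[CH2:9]=[CH:4]OC(C)=O` is vinyl acetate. C4 is its substituted carbon, bearing one hydrogen and the oxygen of the acetate group, and C9 is its methylene end, bearing two hydrogens. The chain meets the alkene with its two ends: N7 bonds to C4, and N2 bonds to C9. The acylated end of the chain therefore sits on the methylene carbon, and the methylated end on the oxygen-bearing carbon. The product is a saturated five-membered ring of three nitrogens and two carbons, free of formal charges. In it, C4 is a stereocentre bearing the acetate oxygen, a hydrogen, N7 and C9; C9 is a ring methylene bonded to N2; N7 and N3 keep their methyl groups, and N2 keeps the trifluoroacetyl group. On geometries from B3LYP-D3(BJ)/def2-SVP throughout: electronic energies in the gas phase, with barriers from the separated molecules. The path computed for this step runs through the endo saddle point. This step's barrier reads 6.1 kcal/mol at B3LYP-D3(BJ)/def2-SVP and 17.1 kcal/mol at ωB97M-V/def2-TZVP, a move by +11.0 kcal/mol. For that change the class's median is +7.6 kcal/mol over 154 steps computed alike; eight of ten lie between +5.4 kcal/mol and +9.5 kcal/mol; this step lies over the upper end of that span. Add the class's median to a barrier at B3LYP-D3(BJ)/def2-SVP: in eight of ten or more of these steps the sum lay within 2.2 kcal/mol of the barrier at ωB97M-V/def2-TZVP; on a next step of the class allow for as much. For this step the sum is 13.7 kcal/mol and the barrier at ωB97M-V/def2-TZVP 17.1 kcal/mol: 3.4 kcal/mol apart, outside the allowance.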